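Student: How far does the barrier of this step differ from one level of theory to another?

Tutor: Let us begin with the structures and read off the groups around the reacting atoms. Here is the step as drawn: `COc1ccc(-[c:6]2[n:9][n:8](C3CC3)[c:1](=O)[o:5]2)cc1>>COc1ccc([C:6]#[N+:9][N-:8]C2CC2)cc1.O=[C:1]=[O:5]`

On the left stands a five-membered ring made of C6, N9, N8, C1 and O5. C6 carries an aryl ring with a methoxy group on it. N8, two atoms along the ring from C6, carries a cyclopropyl group. C1 sits between N8 and O5 and carries the carbonyl oxygen, and O5 closes the ring back to C6.

Now compare the two sides. Two bonds must break, C6-O5 and N8-C1. C1 departs with O5 and the carbonyl oxygen as carbon dioxide. C6, N9 and N8 stay behind as an open chain, with a triple bond between C6 and N9, a positive formal charge on N9 and a negative one on N8. The aryl ring and the cyclopropyl group stay on their atoms.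

The step drawn here, read from left to right, is a loss of carbon dioxide from a 1,3,4-oxadiazol-2(3H)-one to a nitrile imine.

Two questions are open. How high is the saddle point between these two sides? And how far does that height differ from level to level? Both need the calculation.

The saddle point and the minima on both sides were optimised at B3LYP-D3(BJ)/def2-SVP, and five other levels are single points on those geometries. Here the level is B3LYP-D3(BJ)/def2-SVP in the gas phase, energies are told in electronic energy and a barrier is measured from the minimum at the reactant end of the path, save where something else is named.

Let us take the shifts before the barriers themselves, and begin with a level that shares its functional with the geometry's own. Going from B3LYP-D3(BJ)/def2-SVP to B3LYP/6-31G(d)//B3LYP-D3(BJ)/def2-SVP, in electronic energy in the gas phase, moves the barrier, counted from the minimum at the reactant end of the path, by 0.2 kcal/mol: the two values count as about the same (this shift includes the effect of dropping the dispersion correction).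

Now keep that basis set and take another functional. Going from B3LYP-D3(BJ)/def2-SVP to M06-2X/6-31G(d)//B3LYP-D3(BJ)/def2-SVP, in electronic energy in the gas phase, raises the barrier, counted from the minimum at the reactant end of the path, by 8.0 kcal/mol.

Then keep that functional and take another basis set. Going from B3LYP-D3(BJ)/def2-SVP to M06-2X/def2-TZVP//B3LYP-D3(BJ)/def2-SVP, in electronic energy in the gas phase, raises the barrier, counted from the minimum at the reactant end of the path, by 4.4 kcal/mol.

Two levels remain, each with a functional of its own. Going from B3LYP-D3(BJ)/def2-SVP to PBE0-D3(BJ)/def2-TZVP//B3LYP-D3(BJ)/def2-SVP, in electronic energy in the gas phase, raises the barrier, counted from the minimum at the reactant end of the path, by 4.1 kcal/mol. Going from B3LYP-D3(BJ)/def2-SVP to ωB97X-D/def2-SVP//B3LYP-D3(BJ)/def2-SVP, in electronic energy in the gas phase, raises the barrier, counted from the minimum at the reactant end of the path, by 7.1 kcal/mol.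

So how high does the saddle point stand at each of these levels? Keeping the structures of the saddle point and of the minima on both sides as B3LYP-D3(BJ)/def2-SVP gave them, the barrier in electronic energy above the minimum at the reactant end of the path in the gas phase is 53.7 kcal/mol at B3LYP-D3(BJ)/def2-SVP, 53.9 kcal/mol at B3LYP/6-31G(d), 61.7 kcal/mol at M06-2X/6-31G(d), 58.1 kcal/mol at M06-2X/def2-TZVP, 57.8 kcal/mol at PBE0-D3(BJ)/def2-TZVP and 60.8 kcal/mol at ωB97X-D/def2-SVP.

What about the two ends of the path? Take the levels in the same order, with the geometry's own at the head. The calculation finds a reaction energy that comes to 41.4 kcal/mol between the minima at the two ends of the path, in electronic energy at B3LYP-D3(BJ)/def2-SVP in the gas phase. Next stands a reaction energy that comes to 41.3 kcal/mol between the minima at the two ends of the path, in electronic energy at B3LYP/6-31G(d)//B3LYP-D3(BJ)/def2-SVP in the gas phase. Then comes a reaction energy that comes to 50.5 kcal/mol between the minima at the two ends of the path, in electronic energy at M06-2X/6-31G(d)//B3LYP-D3(BJ)/def2-SVP in the gas phase. The following entry is a reaction energy that comes to 45.9 kcal/mol between the minima at the two ends of the path, in electronic energy at M06-2X/def2-TZVP//B3LYP-D3(BJ)/def2-SVP in the gas phase. After it stands a reaction energy that comes to 46.4 kcal/mol between the minima at the two ends of the path, in electronic energy at PBE0-D3(BJ)/def2-TZVP//B3LYP-D3(BJ)/def2-SVP in the gas phase. The series closes with a reaction energy that comes to 49.4 kcal/mol between the minima at the two ends of the path, in electronic energy at ωB97X-D/def2-SVP//B3LYP-D3(BJ)/def2-SVP in the gas phase.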